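Study notes, one cycloaddition step. Start with the groups in `Clc1ccccc1[C:5]#[N+:4][O-:8].C/[CH:9]=[CH:7]/C=O>>C[C@@H:9]1[C:5](c2ccccc2Cl)=[N:4][O:8][C@H:7]1C=O`: C5 carries a chlorophenyl ring and is bound to N4, N4 carries the formal plus charge, and O8 on N4 carries the formal minus. On the other partner, C9 bears a methyl group and C7 bears an aldehyde group, and these two carbons share the double bond.

As drawn, from left to right, this step is a 1,3-dipolar cycloaddition of a nitrile oxide to an alkene.

Reading the drawing, two bonds form, C5-C9 and O8-C7, C5-N4 drops from a triple to a double bond, and C9-C7 drops to a single bond. In the product C5, N4, O8, C7 and C9 make a ring of five atoms. The transition state here is the one with the aldehyde group s-cis to the reacting double bond.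

The forecaster reasoned that conjugation of the s-cis aldehyde with the double bond would keep the barrier toward the lower end of its class. It expected the two new single bonds to make the step run downhill; the lost conjugation between alkene and aldehyde should temper that somewhat.

Now for real energies. The setting, unless another is named: electronic energy, ωB97M-V/def2-TZVP//B3LYP-D3(BJ)/def2-SVP, the gas phase, with a barrier measured from the separated molecules. The calculation gives a barrier that comes to 12.5 kcal/mol in electronic energy above the separated molecules at ωB97M-V/def2-TZVP//B3LYP-D3(BJ)/def2-SVP in the gas phase. On this barrier, the blind forecast of 13.0 kcal/mol for the barrier in electronic energy above the separated molecules at ωB97M-V/def2-TZVP//B3LYP-D3(BJ)/def2-SVP in the gas phase was 0.5 kcal/mol too high, which counts as a hit.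

Now up the ladder of energy kinds. Next along comes a barrier that comes to 13.6 kcal/mol in electronic energy with zero-point energy above the separated molecules at ωB97M-V/def2-TZVP//B3LYP-D3(BJ)/def2-SVP in the gas phase. Enthalpy brings a barrier that comes to 13.0 kcal/mol in enthalpy above the separated molecules at ωB97M-V/def2-TZVP//B3LYP-D3(BJ)/def2-SVP in the gas phase. Free energy brings a barrier that comes to 26.5 kcal/mol in free energy (harmonic, 1 atm) above the separated molecules at ωB97M-V/def2-TZVP//B3LYP-D3(BJ)/def2-SVP in the gas phase. Note the shift on the geometry's own level too: the barrier, counted from the separated molecules, rises by 14.0 kcal/mol when free energy (harmonic, 1 atm) takes the place of electronic energy at B3LYP-D3(BJ)/def2-SVP in the gas phase. The Grimme treatment of the low modes gives a barrier that comes to 27.3 kcal/mol in free energy (low modes after Grimme, 1 atm) above the separated molecules at ωB97M-V/def2-TZVP//B3LYP-D3(BJ)/def2-SVP in the gas phase.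

The standard state of a free energy for dissolved molecules fixes each species at unit molar concentration instead of unit pressure. On that footing the harmonic treatment gives a barrier that comes to 24.6 kcal/mol in free energy (harmonic, 1 M) above the separated molecules at ωB97M-V/def2-TZVP//B3LYP-D3(BJ)/def2-SVP in the gas phase. The Grimme treatment gives a barrier that comes to 25.4 kcal/mol in free energy (low modes after Grimme, 1 M) above the separated molecules at ωB97M-V/def2-TZVP//B3LYP-D3(BJ)/def2-SVP in the gas phase.

Now the level of theory: with the saddle point and the minima on both sides kept as optimised at B3LYP-D3(BJ)/def2-SVP, the barrier in electronic energy above the separated molecules in the gas phase comes to 7.6 kcal/mol at B3LYP-D3(BJ)/def2-SVP, 16.3 kcal/mol at M06-2X/def2-TZVP, 13.0 kcal/mol at ωB97X-D/6-311+G(d,p) and 12.5 kcal/mol at ωB97M-V/def2-TZVP. Against the geometry's own level, from B3LYP-D3(BJ)/def2-SVP to M06-2X/def2-TZVP//B3LYP-D3(BJ)/def2-SVP the barrier, counted from the separated molecules, rises by 8.7 kcal/mol; both barriers are in electronic energy in the gas phase. Likewise, from B3LYP-D3(BJ)/def2-SVP to ωB97X-D/6-311+G(d,p)//B3LYP-D3(BJ)/def2-SVP the barrier, counted from the separated molecules, rises by 5.4 kcal/mol; both barriers are in electronic energy in the gas phase.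

Solvent goes last. For toluene, at B3LYP-D3(BJ)/def2-SVP, in electronic energy, a conductor-like polarizable continuum model of toluene in place of the gas phase raises the barrier, counted from the separated molecules, by 1.4 kcal/mol. With the other model, at B3LYP-D3(BJ)/def2-SVP, in electronic energy, the SMD (solvation model based on density) continuum model of toluene in place of the gas phase raises the barrier, counted from the separated molecules, by 2.6 kcal/mol. For acetonitrile, at B3LYP-D3(BJ)/def2-SVP, in electronic energy, a conductor-like polarizable continuum model of acetonitrile in place of the gas phase raises the barrier, counted from the separated molecules, by 2.8 kcal/mol. With its other model, at B3LYP-D3(BJ)/def2-SVP, in electronic energy, the SMD (solvation model based on density) continuum model of acetonitrile in place of the gas phase raises the barrier, counted from the separated molecules, by 3.0 kcal/mol.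

Where does the step lead? The path has a reaction energy of -36.8 kcal/mol in electronic energy between the minima at the two ends of the path at ωB97M-V/def2-TZVP//B3LYP-D3(BJ)/def2-SVP in the gas phase. The geometry's own level has a reaction energy of -24.8 kcal/mol in electronic energy between the minima at the two ends of the path at B3LYP-D3(BJ)/def2-SVP in the gas phase. The step also shows a reaction energy of -43.0 kcal/mol in electronic energy between the separate, relaxed molecules of the two sides at ωB97M-V/def2-TZVP//B3LYP-D3(BJ)/def2-SVP in the gas phase. The blind forecast of -40.0 kcal/mol for the reaction energy in electronic energy between the separate, relaxed molecules of the two sides at ωB97M-V/def2-TZVP//B3LYP-D3(BJ)/def2-SVP in the gas phase was 3.0 kcal/mol too high.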